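At the reactant end of the path, the bonds are those of the two partners, `[CH2:5]=[N+:4]=[N-:8]` and `COC(OC)[C:9]#[CH:7]`. In the diazo compound the methylene carbon C5 carries two hydrogens and is double-bonded to the central nitrogen N4, which bears the positive formal charge; N4 is double-bonded in turn to the terminal nitrogen N8, which bears the negative one. In the alkyne, C7 carries one hydrogen, C9 carries a carbon with two methoxy groups, and a triple bond joins C7 to C9. The step is drawn as `[CH2:5]=[N+:4]=[N-:8].COC(OC)[C:9]#[CH:7]>>COC(OC)[C:9]1=[CH:7][CH2:5][N:4]=[N:8]1`. As drawn, from left to right, this step is a 1,3-dipolar cycloaddition of a diazo compound to an alkyne.

The drawing names the atoms that meet: C5 joins C7, and N8 joins C9, so two bonds form, C5-C7 and N8-C9. The product as drawn holds a ring of five atoms. Taken round the ring they run C9, C7, C5, N4, N8; C5, N4 and N8 come from the diazo compound, C7 and C9 from the alkyne. C5-N4 drops to a single bond. C7-C9, drawn triple in the alkyne, is drawn double in the ring, and the two methoxy groups keep their place on the carbon attached to C9. The formal charges on N4 and N8 are absent from the drawn ring.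

Energies now enter the account: unless the sentence names something else, read every energy as electronic energy at B3LYP-D3(BJ)/def2-SVP in the gas phase and every barrier as measured from the complex of the two partners. Likewise, by bond order is meant the Wiberg bond order in the IAO basis. Attention goes to two distances, C5 to C7 and N8 to C9. In the calculation, 4% of the way along the stretch of the path in which the bonds change, the electronic energy at B3LYP-D3(BJ)/def2-SVP in the gas phase lies 11.3 kcal/mol above the complex of the two partners; C5-C7 measures 2.61 Å (bond order 0.07), N8-C9 measures 2.61 Å (0.05).

Where on the path does the transition state lie? 31% of the stretch of the path in which the bonds change lies before the transition state. How high is the barrier that the partners have to cross? The climb comes out as a barrier of 18.1 kcal/mol above the complex of the two partners, in electronic energy at B3LYP-D3(BJ)/def2-SVP in the gas phase. Beside it stands a barrier of 19.4 kcal/mol above the complex of the two partners, in electronic energy at ωB97M-V/def2-TZVP//B3LYP-D3(BJ)/def2-SVP in the gas phase. How far have the forming bonds come at the transition state? At the transition state the two forming bonds stand, on average, at 26% of their change in bond order; under 40% counts as early and over 60% as late, so it is early; the per cent of the stretch measures something else, the place on the way. Along the path the bonds change in one stage.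

The atoms to look at once more are C5 and C7, then N8 and C9. At this place on the path, 31% of the way along the stretch of the path in which the bonds change, the electronic energy at B3LYP-D3(BJ)/def2-SVP in the gas phase lies 18.1 kcal/mol above the complex of the two partners; C5-C7 measures 2.23 Å (bond order 0.32), N8-C9 measures 2.36 Å (0.23). The point at 31% of that stretch is not the path's end: its energy stands 67.3 kcal/mol above the minimum at the product end of the path. For the whole step the calculation gives a reaction energy that comes to -49.2 kcal/mol between the minima at the two ends of the path, in electronic energy at B3LYP-D3(BJ)/def2-SVP in the gas phase.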